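`C[C:7]1=[N+:1]([O-:4])CCC1.C[C:3]#[C:2]CO`

We begin with the ring of five atoms in which the bonds change, C7, N1, O4, C3 and C2, and we put it on the board for the hydroxymethyl member: `C[C:7]1=[N+:1]([O-:4])CCC1.C[C:3]#[C:2]CO>>C[C@@:7]12CCC[N:1]1[O:4][C:3](C)=[C:2]2CO`. Beside it we write the ethyl member: `C[C:7]1=[N+:1]([O-:4])CCC1.CC[C:2]#[C:3]C>>CC[C:2]1=[C:3](C)[O:4][N:1]2CCC[C@@:7]21C`. Both start from the same partner, `C[C:7]1=[N+:1]([O-:4])CCC1`, which brings C7, N1 and O4. In that molecule C7 carries a methyl group and shares a five-membered ring with N1.

Reading the drawings, C7-C2 forms and O4-C3 forms, two new bonds in all, and C7-N1 drops to a single bond. The drawn products have a double bond between C2 and C3.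

One thing separates the two members: the group on C2, hydroxymethyl in one and ethyl in the other. C3 carries a methyl group in both. The change sits directly on an atom that gains a bond. What does it do to the barrier? And what do we find at each transition state, at the bond that C2 itself makes and at the one on the other side of the ring?

Energies are given in electronic energy at ωB97M-V/def2-TZVP//B3LYP-D3(BJ)/def2-SVP in the gas phase and a barrier is counted from the separated molecules, unless something else is named. In the calculation, from the ethyl member to the hydroxymethyl member the barrier in electronic energy above the separated molecules at ωB97M-V/def2-TZVP//B3LYP-D3(BJ)/def2-SVP in the gas phase goes down by 2.4 kcal/mol, from 15.9 kcal/mol to 13.5 kcal/mol.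

Now we look at the two transition states. The group stands on C2. The bond to ask about next is C7-C2, and then O4-C3. How long is each of them in each member, and how far has each one come? By bond order is meant the Wiberg bond order in the IAO basis, at B3LYP-D3(BJ)/def2-SVP. For the place on the path, the transition state is early in both members. Setting the two saddle points side by side, the two members are about the same in the C7-C2 distance, the O4-C3 distance, the share of its change in bond order that C7-C2 has made and the share of its change in bond order that O4-C3 has made, all at the transition state.

Where does the step end? We go on to the two drawn products, each with its new ring closed, and for these the reaction energy in electronic energy between the separate, relaxed molecules of the two sides at ωB97M-V/def2-TZVP//B3LYP-D3(BJ)/def2-SVP in the gas phase for the ethyl member, -46.1 kcal/mol, is higher than that for the hydroxymethyl member, -49.5 kcal/mol.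

Beside the first pair of barriers we now write a second pair, for the same two members: the barrier in electronic energy above the separated molecules at B3LYP-D3(BJ)/def2-SVP in the gas phase for the ethyl member, 11.5 kcal/mol, is higher than that for the hydroxymethyl member, 7.7 kcal/mol.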